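Read the groups at the reacting atoms in this reaction, and keep them in view: `[H]/[N:7]=[CH:3]\C.N[CH2:9][CH:2]=O>>C[CH:3]([NH:7][CH:2]=O)[CH2:9]N`. The class of this step gathers steps that start from two molecules, drawn from a public data set and recomputed alike, in each of which, as here, a carbon-carbon bond forms, a carbon-nitrogen bond forms, a carbon-carbon bond breaks and a carbon-nitrogen double bond becomes a single bond. For the class it counts which bonds change and which of them share an atom, nothing else in the molecules; no member has more than 10 non-hydrogen atoms. What are the two molecules? One is ethanimine, `[H]/[N:7]=[CH:3]\C`, where a double bond joins C3 and N7. C3 carries a methyl group and a hydrogen, and N7 carries a hydrogen. The other is aminoacetaldehyde, `N[CH2:9][CH:2]=O`, a chain of two carbons. C9 is a methylene carbon that carries an amino group, and C2 is the aldehyde carbon, with its oxygen and its hydrogen. You will find no formal charge and no ring in either molecule as drawn. Which bonds change? C3-C9 forms, joining the methylene carbon to the imine carbon. N7-C2 forms, joining the aldehyde carbon to the imine nitrogen. C9-C2 breaks, parting the two carbons of the chain. C3-N7 drops to a single bond. At the saddle point, the reacting atoms C3, N7, C2 and C9 form a ring of four atoms. And what is new in the product, `C[CH:3]([CH2:9]N)[NH:7][CH:2]=O`? C3 now bears an aminomethyl group in addition to its methyl group and hydrogen, and N7 bears a formyl group in addition to its hydrogen. On geometries from B3LYP-D3(BJ)/def2-SVP throughout: electronic energies in the gas phase, with barriers from the separated molecules. Between B3LYP/def2-SVP and B3LYP-D3(BJ)/def2-SVP this step's barrier moves by -5.6 kcal/mol: from 64.2 kcal/mol to 58.6 kcal/mol. Of its class 44 steps are computed alike: for them that move has a median of -6.8 kcal/mol, and eight of ten lie between -8.2 kcal/mol and -5.1 kcal/mol: this step lies inside that span. The barrier at B3LYP/def2-SVP with the class's median added came within 1.7 kcal/mol of the barrier at B3LYP-D3(BJ)/def2-SVP in eight of ten or more of these steps: allow for as much on a next step of the class. With nothing added this step's barriers at B3LYP/def2-SVP and at B3LYP-D3(BJ)/def2-SVP lie 5.6 kcal/mol apart; once the median is added the distance is 1.2 kcal/mol (the sum: 57.4 kcal/mol): within the allowance. This step is one of the 44 steps counted.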